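`c1ccc([CH:3]=[N+:4]=[N-:8])cc1.C/[CH:1]=[CH:5]\C=O`

Which bonds among C3, N4, N8, C1 and C5 have to be made and broken is read from the reaction as drawn: `c1ccc([CH:3]=[N+:4]=[N-:8])cc1.C/[CH:1]=[CH:5]\C=O>>C[C@H:1]1[C@H:3](c2ccccc2)[N:4]=[N:8][C@H:5]1C=O`. The step drawn here, read from left to right, is a 1,3-dipolar cycloaddition of a diazo compound to an alkene. On the left stand two molecules. One is phenyldiazomethane, `[N-:8]=[N+:4]=[CH:3]c1ccccc1`, in which C3 carries a phenyl group and one hydrogen and is double-bonded to N4; N4 bears a formal positive charge and the end atom N8 a formal negative charge. The other is an unsaturated aldehyde of four carbons, `C/[CH:1]=[CH:5]\C=O`, whose double bond C1-C5 has a methyl group on C1 and the formyl group on C5, drawn cis to each other across that bond. On the right stands one neutral molecule, `C[C@@H:1]1[C@H:5](C=O)[N:8]=[N:4][C@H:3]1c1ccccc1`, a five-membered ring of C1, C3, N4, N8 and C5 with no formal charges. Two bonds are new on the product side: C3-C1 joins the diazo carbon to the carbon with the methyl group, and N8-C5 joins the end nitrogen to the carbon with the formyl group. No bond is gone outright. C1-C5 drops to a single bond, and C3-N4 drops to a single bond. Each of C1, C3 and C5 carries one hydrogen in the product and is a stereocentre, with its configuration as drawn. The two reaction energies told here are taken between the separate, relaxed molecules of the two sides, as the product side's energy less the reactant side's; the class is one in which two molecules become one; the level is B3LYP-D3(BJ)/def2-SVP in the gas phase, for geometries and harmonic frequencies too. This step has an electronic reaction energy of -23.0 kcal/mol; with zero-point energy it stands at -18.7 kcal/mol: a correction of +4.3 kcal/mol. The correction is a change in zero-point energy, the energy that every vibration keeps even at absolute zero: two molecules end as one, so free motion has turned into further vibrations, and the product side holds more zero-point energy. Across all classes, over 22,029 computed steps in which two molecules become one (none larger than 28 non-hydrogen atoms), the median correction is +4.5 kcal/mol, four in five from +3.4 kcal/mol to +5.6 kcal/mol; where no class is known, add 4.5 kcal/mol to the electronic reaction energy and keep a margin of 1.1 kcal/mol. That count is mostly of cycloadditions, though, and a whole class of any kind can lie outside its margin. For the 719 steps counted in this class alone the correction has a median of +4.9 kcal/mol and spans +4.1 kcal/mol to +5.6 kcal/mol in four cases of five; this step lies inside that range. For a further step of the class: add 4.9 kcal/mol to its electronic reaction energy to obtain the one with zero-point energy; margin 0.8 kcal/mol, as far as that range reaches from the median; the two margins come from how far the corrections scatter; the error of the level itself is in neither. On this step, by the count of molecules alone, -23.0 kcal/mol plus 4.5 kcal/mol gives -18.5 kcal/mol, 0.2 kcal/mol from the computed -18.7 kcal/mol: inside the count's margin of 1.1 kcal/mol. The class's rule yields -23.0 kcal/mol plus 4.9 kcal/mol, that is -18.1 kcal/mol, and leaves 0.6 kcal/mol to the computed -18.7 kcal/mol: inside the class's margin of 0.8 kcal/mol; of the two the rule by the count of molecules lands nearer. This step's electronic reaction energy is better taken from ωB97M-V/def2-TZVP, which on the same geometries gives -32.4 kcal/mol.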